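`[N-:9]=[N+:2]=[O:8].C1CC1[CH:7]=[CH2:3]>>C1CC1[C@@H:7]1[N:9]=[N:2][O:8][CH2:3]1`

`[N-:9]=[N+:2]=[O:8].C=CC[CH:7]=[CH2:3]>>C=CC[C@@H:7]1[N:9]=[N:2][O:8][CH2:3]1`

Taken from left to right as drawn, each of the two reactions is a 1,3-dipolar cycloaddition of nitrous oxide to an alkene.

The cyclopropyl member bears a cyclopropyl group on C7 where the allyl member bears an allyl group, and this group is the single change between the two. On the left-hand side of each reaction stand two separate molecules: nitrous oxide, with the atom chain N9, N2, O8, and an alkene whose double bond joins C7 to the terminal carbon C3. On the right-hand side stands one molecule, a ring of five atoms: C7, N9, N2, O8 and C3. Two bonds are new there: O8-C3 forms and N9-C7 forms. C3-C7 drops to a single bond, O8-N2 drops to a single bond, and the formal charges on N9 and N2 are gone. The changed group sits directly on C7, an atom whose bonds change, on both sides: on the alkene carbon at the left, and on the ring carbon bonded to N9 and C3 at the right.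

The reaction energies compared come from the single level B3LYP-D3(BJ)/def2-SVP, for the gas phase; a reaction energy is, for both members, the difference between the separate, relaxed molecules of the two sides, left-hand side subtracted from right-hand side; two reaction energies within 1.0 kcal/mol of each other are too close to call; otherwise the more negative one is named as the lower; the four numbers rest on the structures optimised at B3LYP-D3(BJ)/def2-SVP, on which the harmonic frequencies are computed at the same level; free energy is meant at 298.15 K, with each molecule as an ideal gas at 1 atm; two molecules end as one in both reactions: translation and rotation are given up for vibration, a loss of entropy that the free energy counts and the electronic energy does not. The reaction energies in electronic energy are -6.8 kcal/mol (the cyclopropyl member) and -9.1 kcal/mol (the allyl member); the difference comes to 2.3 kcal/mol, and the lower value belongs to the allyl member. Taken in free energy, the reaction energy is 7.4 kcal/mol in the cyclopropyl member's case and 5.2 kcal/mol in the allyl member's, so that the allyl member lies 2.2 kcal/mol lower. The difference, the allyl member's reaction energy less the cyclopropyl member's, is what a formal exchange would cost or give: the allyl member's reaction forwards together with the cyclopropyl member's backwards. On going from electronic energy to free energy the reaction energy of the cyclopropyl member shifts by +14.2 kcal/mol, the one of the allyl member by +14.3 kcal/mol; the difference reads -2.3 kcal/mol in electronic energy and -2.2 kcal/mol in free energy and so changes by 0.1 kcal/mol. Within the class (242 counted pairs from 211 reactions), this change of the kind of energy shifts a reaction energy by 14.5 kcal/mol and the difference within a pair by 0.4 kcal/mol, median sizes; in eight pairs out of ten the difference changes by at most 0.9 kcal/mol; of 177 pairs with a lower member in electronic energy, that member is still the lower in free energy in 162, the other one in none, and the call is too close in 15; the pairs counted for the class include this pair. For one more pair from the class, take the difference as it stands in electronic energy and use that value in free energy: eight pairs out of ten stay within 0.9 kcal/mol; of the 177 ranked pairs the ranking survives in 162; for a single reaction energy the median shift is 14.5 kcal/mol: at least twice a difference's 0.4 kcal/mol; the accuracy of the harmonic treatment is not what these counts test. In this pair the difference changes by 0.1 kcal/mol, within the rule's 0.9 kcal/mol; the allyl member stays the lower member, in electronic energy and in free energy.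

How often such an estimate holds was counted on some computed cases of the class; for further cases it may hold less often.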